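The structures come first: `C[C:5]#[N+:6][CH2-:3].Clc1cccc([C:7]#[N:1])c1>>C[C:5]1=[N:6][CH2:3][N:1]=[C:7]1c1cccc(Cl)c1`.

Each reacting atom can be read from the left side. C5 carries a methyl group and is triply bonded to N6. N6 holds the formal positive charge and joins C3, a methylene end with the formal negative charge. In the other molecule, C7 is the carbon of the cyano group and sits directly on a benzene ring that also carries a chlorine atom. N1 is the cyano nitrogen, and it carries no further group.

Which bonds have to change? Two bonds form, C5-C7 and C3-N1. C7 and N1, triply bonded on the left, are drawn doubly bonded on the right, and the same holds for C5 and N6. The drawn product holds a ring of five atoms.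

The step drawn here, read from left to right, is a 1,3-dipolar cycloaddition of a nitrile ylide to a nitrile.

How high is the saddle point on the way to that ring? Unless something else is named, an energy here is an electronic energy at ωB97M-V/def2-TZVP on geometries from B3LYP-D3(BJ)/def2-SVP in the gas phase, and a barrier is counted from the separated molecules. For this step the calculation gives a 6.6 kcal/mol barrier in electronic energy above the separated molecules at ωB97M-V/def2-TZVP//B3LYP-D3(BJ)/def2-SVP in the gas phase.

Can the count begin anywhere else? The two partners also form a complex at the reactant end of the path. The path out of that complex has an 11.5 kcal/mol barrier in electronic energy above the complex of the two partners at ωB97M-V/def2-TZVP//B3LYP-D3(BJ)/def2-SVP in the gas phase.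

How far apart do the two starting points lie on the geometry's own level? Counted from the complex of the two partners the barrier in electronic energy at B3LYP-D3(BJ)/def2-SVP in the gas phase is 7.2 kcal/mol higher than counted from the separated molecules. The depth of the complex is no sharp number here: in a double-zeta basis close partners borrow each other's basis functions, and that lowers both the complex and the transition state by a few kcal/mol against the separated molecules.

What happens to the number when the geometries stay and the level of theory changes? On the geometries optimised at B3LYP-D3(BJ)/def2-SVP, the saddle point's and those of the minima on both sides, the barrier in electronic energy above the separated molecules in the gas phase comes to 4.1 kcal/mol at B3LYP-D3(BJ)/def2-SVP, 4.4 kcal/mol at M06-2X/6-31G(d), 6.5 kcal/mol at ωB97X-D/6-311+G(d,p), 5.8 kcal/mol at ωB97X-D/def2-SVP and 6.6 kcal/mol at ωB97M-V/def2-TZVP.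

How does each level compare with the one that produced the geometries? In electronic energy in the gas phase, the change from B3LYP-D3(BJ)/def2-SVP to M06-2X/6-31G(d)//B3LYP-D3(BJ)/def2-SVP moves the barrier, counted from the separated molecules, by 0.3 kcal/mol, which counts as about the same. Next, in electronic energy in the gas phase, the change from B3LYP-D3(BJ)/def2-SVP to ωB97X-D/def2-SVP//B3LYP-D3(BJ)/def2-SVP raises the barrier, counted from the separated molecules, by 1.7 kcal/mol. Third, in electronic energy in the gas phase, the change from B3LYP-D3(BJ)/def2-SVP to ωB97X-D/6-311+G(d,p)//B3LYP-D3(BJ)/def2-SVP raises the barrier, counted from the separated molecules, by 2.4 kcal/mol.

What does a surrounding continuum do to the barrier? Two solvents appear here, each with two models. For the first solvent, going from the gas phase to a conductor-like polarizable continuum model of toluene at B3LYP-D3(BJ)/def2-SVP, in electronic energy, moves the barrier, counted from the separated molecules, by 0.7 kcal/mol, which counts as about the same. With its second model, going from the gas phase to the SMD (solvation model based on density) continuum model of toluene at B3LYP-D3(BJ)/def2-SVP, in electronic energy, raises the barrier, counted from the separated molecules, by 1.3 kcal/mol. For the other solvent, going from the gas phase to a conductor-like polarizable continuum model of acetonitrile at B3LYP-D3(BJ)/def2-SVP, in electronic energy, raises the barrier, counted from the separated molecules, by 1.2 kcal/mol. With its second model, going from the gas phase to the SMD (solvation model based on density) continuum model of acetonitrile at B3LYP-D3(BJ)/def2-SVP, in electronic energy, raises the barrier, counted from the separated molecules, by 1.5 kcal/mol.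

Where does the step lead?

The path has a reaction energy of -56.1 kcal/mol in electronic energy between the minima at the two ends of the path at B3LYP-D3(BJ)/def2-SVP in the gas phase.

The step has a reaction energy of -61.4 kcal/mol in electronic energy between the minima at the two ends of the path at ωB97M-V/def2-TZVP//B3LYP-D3(BJ)/def2-SVP in the gas phase.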